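`C[Si](C)(C)[C:8](/[CH:4]=[CH:11]\[CH:3]=[CH:5]/[CH3:1])=[CH:9]\Cl`

I start with the drawing. C9 carries a chlorine and is doubly bonded to C8. A trimethylsilyl group sits on C8, right next to C9. At the far end, C1 is a methyl carbon on C5, and H1 is one of its hydrogens. Here is the step as drawn: `C[Si](C)(C)[C:8](/[CH:4]=[CH:11]\[CH:3]=[CH:5]/[CH3:1])=[CH:9]\Cl>>C[Si](C)(C)/[C:8](=[CH:4]/[CH:11]=[CH:3]\[CH:5]=[CH2:1])[CH2:9]Cl`.

I walk the chain: C1, C5, C3, C11, C4, C8, C9. H1 leaves C1 and arrives at C9. So H1-C1 breaks and H1-C9 forms. C1-C5 rises to a double bond, C3-C11 rises to a double bond, and C4-C8 rises to a double bond. C5-C3 drops to a single bond, C11-C4 drops to a single bond, and C8-C9 drops to a single bond. C1 ends as a methylene end. C9 ends with the chlorine and the former H1 on it. The step drawn here, read from left to right, is a [1,7]-sigmatropic hydrogen shift.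

The forecaster reasoned that conjugation would be kept through the shift. The forecaster concluded that the transition state would be central, with H1 roughly equidistant between C1 and C9. The forecaster expected H1-C1 to break and H1-C9 to form together. The forecaster pictured a helical path for H1, and it judged the barrier from that arrangement. It expected a single concerted stage with no intermediate.

Now I go to the calculation. The level is B3LYP-D3(BJ)/def2-SVP in the gas phase and the energies are given in electronic energy, unless something else is named; a barrier is counted from the minimum at the reactant end of the path. Also, the bond orders are of Wiberg's kind, in the IAO basis.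

I watch H1-C9 and H1-C1 along the path. 25% into the stretch of the path in which the bonds change, the electronic energy at B3LYP-D3(BJ)/def2-SVP in the gas phase stands at 13.3 kcal/mol above the minimum at the reactant end of the path; H1-C9 is 1.62 Å long (bond order 0.17), H1-C1 is 1.15 Å long (0.75).

Where does the transition state lie? The transition state lies at 38% of the stretch of the path in which the bonds change.

What do H1-C9 and H1-C1 look like at that point? 38% into the stretch of the path in which the bonds change, the electronic energy at B3LYP-D3(BJ)/def2-SVP in the gas phase stands at 18.8 kcal/mol above the minimum at the reactant end of the path; H1-C9 is 1.35 Å long (bond order 0.46), H1-C1 is 1.36 Å long (0.45).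

How high is the saddle point? The calculation finds a barrier in electronic energy above the minimum at the reactant end of the path at B3LYP-D3(BJ)/def2-SVP in the gas phase that comes to 18.8 kcal/mol. Beside that figure I set a barrier in electronic energy above the minimum at the reactant end of the path at ωB97M-V/def2-TZVP//B3LYP-D3(BJ)/def2-SVP in the gas phase that comes to 26.6 kcal/mol. On the height: the blind forecast of 26.0 kcal/mol for the barrier in electronic energy above the minimum at the reactant end of the path at B3LYP-D3(BJ)/def2-SVP in the gas phase was 7.2 kcal/mol too high.

The blind forecast that the transition state would be central holds: judged by how far the bond changes have come, the transition state is central.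

Do H1-C1 and H1-C9 change together or one after the other? H1-C1 is half changed at 38% of the stretch of the path in which the bonds change. H1-C9 is half changed at 38% of that stretch. The blind forecast that the two bonds would change together along the path is left without a verdict here.

The forecast that the path would run in one stage holds: along the path the bonds change in one stage.

I go on to H1-C9 and H1-C1 once more, on the far side of the saddle point. 96% into the stretch of the path in which the bonds change, the electronic energy at B3LYP-D3(BJ)/def2-SVP in the gas phase stands at 7.3 kcal/mol above the minimum at the reactant end of the path; H1-C9 is 1.10 Å long (bond order 0.87), H1-C1 is 1.96 Å long (0.05).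

The point at 96% of that stretch is not the path's end: its energy stands 3.8 kcal/mol above the minimum at the product end of the path. The calculation gives a reaction energy in electronic energy between the minima at the two ends of the path at B3LYP-D3(BJ)/def2-SVP in the gas phase that comes to 3.5 kcal/mol.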